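`[CH:7]#[N+:1][CH2-:8].COC(=O)CC[C:3]#[CH:6]>>COC(=O)CC[C:3]1=[CH:6][CH2:8][N:1]=[CH:7]1`

`[CH:7]#[N+:1][CH2-:8].CC(C)OC[C:3]#[CH:6]>>CC(C)OC[C:3]1=[CH:6][CH2:8][N:1]=[CH:7]1`

As drawn, from left to right, either reaction is a 1,3-dipolar cycloaddition of a nitrile ylide to an alkyne.

The two reactions differ at one place: the methylene carbon on C3 of the alkyne carries a (methoxycarbonyl)methyl group in the (methoxycarbonyl)methyl member and an isopropoxy group in the isopropoxy member. That methylene carbon stands next to a reacting atom, and the changed group stands further off, bound to neither C3 nor C6. The (methoxycarbonyl)methyl group is a methylene joined to an ester carbon, whose ester oxygen bears a methyl group; the isopropoxy group joins its oxygen directly to the methylene on C3. The other partner is the same in both members: a nitrile ylide with a positive formal charge on N1, a negative one on C8, and C7 and C8 as its two end carbons. The alkyne is terminal: C6 carries the hydrogen and C3 the side chain. In both members two bonds form, C7-C3 and C8-C6, and none breaks. C3-C6, a triple bond in the alkyne, is a double bond in the product, and the carbon-nitrogen triple bond of the ylide is a double bond there too. Each product is a five-membered ring of four carbons and one nitrogen. In it C8 stands as a methylene between N1 and C6, and C3 keeps the side chain.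

The numbers compared are electronic energies in the gas phase; one set of geometries, from B3LYP-D3(BJ)/def2-SVP, serves both levels; no lower barrier is named where the two lie within 1.0 kcal/mol; either member's barrier starts from the separated molecules.

For the (methoxycarbonyl)methyl member the barrier at B3LYP-D3(BJ)/def2-SVP is 6.3 kcal/mol, for the isopropoxy member it is 4.7 kcal/mol: the isopropoxy member has the lower one, by 1.6 kcal/mol.

The (methoxycarbonyl)methyl member comes to a barrier of 8.3 kcal/mol at B3LYP-D3(BJ)/def2-TZVP, the isopropoxy member to one of 6.1 kcal/mol: the two lie 2.2 kcal/mol apart, and the isopropoxy member has the lower barrier.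

The (methoxycarbonyl)methyl member's barrier moves by +2.0 kcal/mol from B3LYP-D3(BJ)/def2-SVP to B3LYP-D3(BJ)/def2-TZVP, the isopropoxy member's by +1.4 kcal/mol; the gap between the two, counted as the isopropoxy member's barrier less the (methoxycarbonyl)methyl member's, changes from -1.6 kcal/mol to -2.2 kcal/mol, by 0.6 kcal/mol.

For the 136 pairs counted in this class, which 153 reactions make up, a barrier's move has a median size of 1.6 kcal/mol, a gap's move one of 0.3 kcal/mol, and eight of ten gaps move by no more than 0.6 kcal/mol; where the gap is called at B3LYP-D3(BJ)/def2-SVP, in 99 pairs, the order holds at B3LYP-D3(BJ)/def2-TZVP in 87, turns in none and is too close to call in 12; this pair is among those counted.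

Should a further pair of this class come up, the gap at B3LYP-D3(BJ)/def2-TZVP is estimated as the gap at B3LYP-D3(BJ)/def2-SVP, plus or minus 0.6 kcal/mol in eight cases of ten; the barriers themselves move at least twice as far: 1.6 kcal/mol in the median against 0.3 kcal/mol; what is counted is how the change of level carries through a pair, not the error of either level.

Here the gap moves by 0.6 kcal/mol and so lies within the 0.6 kcal/mol that eight of ten keep; the order of the two holds, with the isopropoxy member the lower at B3LYP-D3(BJ)/def2-SVP as at B3LYP-D3(BJ)/def2-TZVP.

How often such an estimate holds was counted on some computed cases of the class; for further cases it may hold less often.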